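`Fc1cccc([NH2+:7][BH3-:1])c1.C/[CH:6]=[N:4]/C`

A meta-fluorophenyl ring sits on N7, and a methyl group sits on each end of the carbon-nitrogen double bond, C6 and N4, in the reaction as drawn: `Fc1cccc([NH2+:7][BH3-:1])c1.C/[CH:6]=[N:4]/C>>Fc1cccc([NH:7][BH2:1])c1.C[CH2:6][NH:4]C`. The step drawn here, read from left to right, is a transfer of two hydrogens from an amine borane to an imine. In the amine borane, N7 carries a formal positive charge and B1 a formal negative charge. Beside the ring and B1, N7 bears two hydrogens, one of them the named H7. Beside N7, B1 bears three hydrogens, one of them the named H1. The imine carries no formal charge. At C6 stand its methyl group and one hydrogen; at N4 stand its methyl group and no hydrogen, so each end of the double bond has a place open for a new hydrogen. Two bonds break: H7-N7 breaks and B1-H1 breaks. Two bonds form: H7-N4 forms and H1-C6 forms. In the same step, C6-N4 drops to a single bond. H7 thus passes from one nitrogen to the other, and H1 passes from boron to carbon. The boron-nitrogen link is drawn as a single line on both sides of the arrow, and the ring with its fluorine stands outside the list of bonds that change. What is new in the amine `C[CH2:6][NH:4]C` is a second hydrogen on C6 and a hydrogen on N4. In `[BH2:1][NH:7]c1cccc(F)c1`, N7 and B1 have lost their formal charges, and each has given up one hydrogen.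
Both barriers are electronic energies in the gas phase, counted from the complex of the two partners, on geometries from B3LYP-D3(BJ)/def2-SVP. From the separated molecules this step's barrier at B3LYP-D3(BJ)/def2-SVP reads 1.3 kcal/mol; they first bind to a complex 16.1 kcal/mol below them, and from that complex the barriers here are counted. The depth of the complex is no sharp number here: in a double-zeta basis close partners borrow each other's basis functions, and that lowers both the complex and the transition state by a few kcal/mol against the separated molecules. This step's barrier is 17.4 kcal/mol at B3LYP-D3(BJ)/def2-SVP and 20.3 kcal/mol at ωB97M-V/def2-TZVP: it moves by +2.9 kcal/mol. The 55 steps of its class computed alike show +3.9 kcal/mol in the median for that change, eight of ten between +2.9 kcal/mol and +5.0 kcal/mol: this step lies at the lower edge of that span. For a next step of this class computed alike: add the class's median to the barrier at B3LYP-D3(BJ)/def2-SVP and allow for 1.1 kcal/mol: in eight of ten or more of these steps the sum lay that near the barrier at ωB97M-V/def2-TZVP. This step's own sum, 21.3 kcal/mol, misses its barrier at ωB97M-V/def2-TZVP by 1.0 kcal/mol: within the allowance; with nothing added the two barriers lie 2.9 kcal/mol apart; this step is itself among the 55 steps counted.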